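We begin at the board with `Oc1ccc2c(c1)[c:1]([CH3:3])[c:7](-[c:4]1[c:2]3[cH:5]ccnc3c(O)c[cH:9]1)[o:8]2`, case A. Starting at the hydroxy group on the benzene half of a benzofuran, we walk along that ring to the ring fusion, step into the furan ring, pass the carbon carrying the methyl group, and arrive at C7. From C7 a single bond runs to C4, a carbon of a quinoline, whose benzene half carries another hydroxy group and whose other ring holds the nitrogen.

Next we draw `C=CC(=O)N(C)[CH2:18]c1c[nH]c2nc[n:10][c:15](-[c:14]3[c:11]([CH3:12])c(NC(=O)c4ccc(C5CC5)cc4)cc(F)[cH:13]3)[c:16]12`, case B. Here we start at the vinyl end of an acrylamide, walk through the carbonyl to a nitrogen bearing a methyl group, and continue over a methylene group onto the pyrrole ring of a pyrrolopyrimidine. Crossing the ring fusion into the pyrimidine ring, we reach C15, which is bonded to C14 of a benzene ring. That benzene ring carries a fluorine and an amide nitrogen, and the amide leads out to a further benzene ring with a cyclopropyl group at its far end.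

In both drawings the moving part is a single bond from one ring carbon to another, C7-C4 and C14-C15, and each axis has a fused ring system at one end or both. Each shows the passage of two linked aromatic rings through one plane. What differs is the pairing of rings: case A joins a furan ring to the benzene ring of a quinoline, with fused systems at both ends, while case B joins an unfused benzene ring to a pyrimidine ring. Both geometries and energies are those of OrbMol v2 (a neural network potential). We go around the axis of case A first.

Of the four atoms beside the axis of case A, C2 belongs to a fused ring, C9 bears a hydrogen, C1 bears a methyl group and O8 is bare. Going through the plane brings C1 of case A past C9 and O8 past C2. Turning the model in our hands, we follow the angles. The twist of one ring against the other of case A is about 55° before the turn, 0° in the transition structure and about 50° after the turn. At the saddle point the dihedral angle C1-C7-C4-C2 of case A comes to 180°. At the transition state, where C1 of case A meets C9, H3···H9 is down to 2.11 Å. On the edge where O8 of case A faces C2, the closest contact at the transition state is O8···H5 at 2.07 Å. C7-C4 of case A stays at 1.47 Å throughout. The angle C7-C4-C9 of case A reads 118° at the saddle, against 120° before the turn and 120° after the turn. The scale is gas-phase electronic energy, from the starting form. We write down a 4.6 kcal/mol barrier for case A. A single starting conformer stands behind each barrier. The end minus the start of case A comes to 0.1 kcal/mol, and the two count as level. The potential stands in for ωB97M-V/def2-TZVPD.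

Now we take the same walk around case B. Next to the axis of case B, C13 bears a hydrogen, C11 bears a methyl group, N10 is bare and C16 belongs to a fused ring. At the saddle point C11 of case B faces N10 and C13 faces C16. The angle between the two ring planes of case B moves from about 90° through 1° in the transition state to about 70°. The torsion C11-C14-C15-C16 of case B measures 180° in the transition structure. On the edge where C11 of case B faces N10, the closest contact at the transition state is H12···N10 at 2.29 Å. At the saddle point, where C13 of case B meets C16, H13···H18 is down to 1.80 Å. C14-C15 of case B moves from 1.49 Å through 1.50 Å in the transition state to 1.49 Å. At the transition state the angle C13-C14-C15 of case B comes to 118°; it is 117° before the turn and 117° after the turn. On the board we add a saddle point 23.5 kcal/mol above the start for case B, and beside it 18.0 kcal/mol for the reverse step of case B. The end of case B lies 5.5 kcal/mol above the start. One saddle point was computed for each molecule, and more may exist. Now we set the two barriers side by side. From case A to case B the barrier goes up by 18.9 kcal/mol. Case B carries the acrylamide and the fluorine, and case A carries its hydroxy groups. The molecules differ in more than the groups beside the axis.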